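The reactant `C[CH:9](O)[CH:7](C)[NH:8][OH:6]` has two neighbouring carbons, C9 and C7. C9 carries a methyl group and a hydroxyl group. C7 carries a methyl group and N8, and N8 carries the hydroxyl group made up of O6 and H6. The reaction as drawn is `C[CH:9](O)[CH:7](C)[NH:8][OH:6]>>C[CH2:9]O.C/[CH:7]=[NH+:8]/[O-:6]`. C9-C7 breaks and O6-H6 breaks, C9-H6 forms, and C7-N8 gains double-bond character. H6 thus moves from O6 to C9. The fragment with C7 is drawn with a formal positive charge on N8 and a formal negative charge on O6.

The forecaster reasoned that the relay of H6 through O6, N8, C7 and C9 would be tight and should push the barrier up. It argued that the hydroxyl hydrogen on O6 would be poorly acidic. The forecaster assumed that C9 would accept H6 only once C9-C7 had stretched. The forecaster reasoned that the lone pair on N8 would push into C7-N8 and help to expel C9. The forecaster expected C9-C7 to lengthen first, with the transfer of H6 trailing behind. Such a lag should make the transition state late. It should also give the path two stages: C9-C7 would loosen, and then H6 would jump. The forecaster expected the charged fragment on the side of C7 to add to the barrier as well.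

In the calculation, unless something else is named, an energy here is an electronic energy at B3LYP-D3(BJ)/def2-SVP in the gas phase, and a barrier is counted from the minimum at the reactant end of the path. By bond order is meant the Wiberg bond order in the IAO basis, by charge the IAO charge. The bonds to watch are C9-H6, C9-C7 and O6-H6: 2% into the stretch of the path in which the bonds change, the electronic energy at B3LYP-D3(BJ)/def2-SVP in the gas phase stands at 25.9 kcal/mol above the minimum at the reactant end of the path; C9-H6 is 2.12 Å long (bond order 0.02), C9-C7 is 1.82 Å long (0.85), O6-H6 is 0.97 Å long (0.84). Attention stays on H6 between O6 and C9: 50% into that stretch the energy stands at 52.3 kcal/mol; C9-H6 is 1.74 Å long (bond order 0.16), C9-C7 is 2.26 Å long (0.52), O6-H6 is 1.01 Å long (0.70). At 50% of that stretch the path is not yet at its end: the energy there lies 44.6 kcal/mol above the minimum at the product end of the path. Next comes a reaction energy of 7.7 kcal/mol in electronic energy between the minima at the two ends of the path at B3LYP-D3(BJ)/def2-SVP in the gas phase.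

Where does the transition state lie? The transition state lies at 61% of the stretch of the path in which the bonds change. The blind forecast that the transition state would be late does not hold: judged by how far the bond changes have come, the transition state is central. How high is the barrier? The calculation gives a barrier in electronic energy above the minimum at the reactant end of the path at B3LYP-D3(BJ)/def2-SVP in the gas phase that comes to 54.7 kcal/mol. Beside it stands a barrier in electronic energy above the minimum at the reactant end of the path at ωB97M-V/def2-TZVP//B3LYP-D3(BJ)/def2-SVP in the gas phase that comes to 61.7 kcal/mol. The blind forecast of 48.0 kcal/mol for the barrier in electronic energy above the minimum at the reactant end of the path at B3LYP-D3(BJ)/def2-SVP in the gas phase lies 6.7 kcal/mol under the calculated value.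

In what sequence do C9-C7, C9-H6 and O6-H6 change? C9-C7 reaches half of its change at 53% of the stretch of the path in which the bonds change; C9-H6 reaches half of its change at 65% of that stretch; O6-H6 reaches half of its change at 65% of that stretch. Concerning the sequence, the blind forecast that C9-C7 would change before O6-H6 along the path has the numbers leaning in its favour: they put C9-C7 ahead, though not by enough on every measure for a firm call. The forecast that the path would run in two stages does not hold: along the path the bonds change in one stage. With the geometries unchanged, a better level, ωB97M-V/def2-TZVP, gives this step a reaction energy of +15.1 kcal/mol.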